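Two bonds have to be made in `CC[C:7]#[N+:6][N-:9]c1ccccc1.C[C:3]#[CH:4]>>CC[c:7]1[n:6][n:9](-c2ccccc2)[cH:4][c:3]1C`: C7-C3 and N9-C4. No drawn bond breaks. C7-N6 and C3-C4 are triple on the left and stand inside a ring on the right. On the left, C7 carries an ethyl group and is triply bonded to N6, which bears a formal positive charge. N6 is joined to N9, and N9 bears a phenyl group and a formal negative charge. The alkyne is unsymmetrical: C3 carries a methyl group and C4 a hydrogen. The alkyne supplies C3 and C4, and the other reactant supplies C7 and N9. The chain of C7, N6 and N9 has two ends, C7 and N9, and the alkyne offers two ends, C3 and C4. As drawn, C7 meets C3 and N9 meets C4, so a ring closes. N6 lies between C7 and N9 and takes part in neither new bond. The product holds a five-membered ring of three carbons and two nitrogens. In it the ethyl and methyl groups stand on neighbouring ring carbons, and the phenyl group stays on a ring nitrogen next to the carbon that bears the hydrogen.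

The step drawn here, read from left to right, is a 1,3-dipolar cycloaddition of a nitrile imine to an alkyne. The setting, unless another is named: electronic energy, B3LYP-D3(BJ)/def2-SVP, the gas phase; a barrier is measured from the complex of the two partners. The bond orders are of Wiberg's kind, in the IAO basis. The path has a single stage.

Where on the path does the transition state lie? The transition state comes at 22% of the stretch of the path in which the bonds change. At that point the atoms to watch are C7 and C3 on one side, N9 and C4 on the other. The point at 22% of the stretch of the path in which the bonds change has an electronic energy at B3LYP-D3(BJ)/def2-SVP in the gas phase of 10.8 kcal/mol above the complex of the two partners, with 2.32 Å for C7-C3 (bond order 0.22), 2.43 Å for N9-C4 (0.18). How high is the barrier? The calculation gives a barrier in electronic energy above the complex of the two partners at B3LYP-D3(BJ)/def2-SVP in the gas phase that comes to 10.8 kcal/mol. Beside it stands a barrier in electronic energy above the complex of the two partners at ωB97M-V/def2-TZVP//B3LYP-D3(BJ)/def2-SVP in the gas phase that comes to 13.1 kcal/mol. How far have the bond changes come at the transition state? Judged by how far the bond changes have come at the transition state, 16% on average (under 40% early, over 60% late), the transition state is early; the per cent of the stretch says where it lies on the way, which is another measure.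

The two lengths to read again are those of C7-C3 and N9-C4. The point at 97% of the stretch of the path in which the bonds change has an electronic energy at B3LYP-D3(BJ)/def2-SVP in the gas phase of 78.8 kcal/mol below the complex of the two partners, with 1.47 Å for C7-C3 (bond order 1.18), 1.49 Å for N9-C4 (1.12). At 97% of that stretch the path is not yet at its end: the energy there lies 21.2 kcal/mol above the minimum at the product end of the path. The step comes out with a reaction energy of -100.0 kcal/mol in electronic energy between the minima at the two ends of the path at B3LYP-D3(BJ)/def2-SVP in the gas phase.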